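On seeing `C[Si](C)(C)C[C@@H:5]1[CH:6]=[CH:9][CH2:8][S:7]1(=O)=O>>C[Si](C)(C)C/[CH:5]=[CH:6]\[CH:9]=[CH2:8].O=[S:7]=O`, the forecaster thought of a five-membered ring giving up sulfur dioxide in one motion. The step drawn here, read from left to right, is a cheletropic loss of sulfur dioxide from a 3-sulfolene to a diene.

The ring as drawn holds S7, C5, C6, C9 and C8, and S7 carries two oxygens. C5 bears the trimethylsilylmethyl group, while C8 is a plain methylene. In going to the products, C5-S7 and C8-S7 break, C5-C6 and C9-C8 rise to double bonds, and C6-C9 drops to a single bond. The sulfur leaves as `O=S=O` and the carbons remain as the diene `C=C/C=C\C[Si](C)(C)C`.

The forecaster reasoned that positive character would build up at C5 as its bond to sulfur lengthened. It argued that the carbon-silicon bond one atom away should stabilise that character. The forecaster concluded that C5-S7 should stand clearly longer than C8-S7 at the transition state. Both bonds should be stretched at that point but not yet broken. The forecaster inferred from the drawn cis diene that the substituent would rotate inward during ring opening. That inward turn was expected to raise the barrier somewhat above that of unsubstituted sulfolene, and the silicon effect should give back part of the cost. The forecaster assumed that the loss of sulfur dioxide would be accessible on moderate heating. The forecaster judged that the diene would be only partly formed at the saddle point, and that sulfur dioxide would still lean toward the carbons. The forecaster concluded that the transition state would be central.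

With the structures read, the questions are the lengths at the saddle point, the look of the transition state and the height of the climb. The path has a single stage, and its saddle point has a single imaginary frequency of 342i cm-1. C5-S7 makes up 40% of the stretching of the two breaking bonds in the imaginary mode, and C8-S7 makes up 60% of the stretching of the two breaking bonds in the imaginary mode.

The optimised reactant has C5-S7 at 1.87 Å at the reactant end of the path and C8-S7 at 1.84 Å. Moving to the saddle point, the computed structure has C5-S7 at 2.41 Å at the transition state. The forecast of 2.55 Å for C5-S7 is 0.14 Å longer than the calculated value and counts as a hit. The partner bond stands with C8-S7 at 2.28 Å. The forecast of 2.35 Å for C8-S7 is 0.07 Å longer than the calculated value and counts as a hit. C5-S7 at the transition state, 2.41 Å, is longer than C8-S7, 2.28 Å.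

The look of the transition state comes next. The bond orders are of Wiberg's kind, in the IAO basis and the charges are IAO charges, at B3LYP-D3(BJ)/def2-SVP. In these terms the saddle point carries a C5-S7 bond order of 0.29 at the transition state and a C8-S7 bond order of 0.37. Along the carbon chain the calculation has a C5-C6 bond order of 1.34, a C9-C8 bond order of 1.36 and a C6-C9 bond order of 1.52. C5-S7 stands at 62% of its change in bond order, and C8-S7 stands at 51% of its change in bond order. On average the two breaking bonds stand at 56% of their change in bond order, with a synchronicity of 0.91 at the transition state. The blind forecast that the transition state would be central holds: the transition state is central.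

The energies remain. The level is ωB97M-V/def2-TZVP//B3LYP-D3(BJ)/def2-SVP in the gas phase and the energies are given in electronic energy, unless something else is named; a barrier is counted from the minimum at the reactant end of the path. The step carries a reaction energy in electronic energy between the minima at the two ends of the path at ωB97M-V/def2-TZVP//B3LYP-D3(BJ)/def2-SVP in the gas phase that comes to 12.8 kcal/mol. The surroundings are a further question. Going from the gas phase to the SMD (solvation model based on density) continuum model of acetonitrile at B3LYP-D3(BJ)/def2-SVP, in electronic energy, moves the barrier, counted from the reactant at its lowest located minimum, by 0.3 kcal/mol, which counts as about the same. Likewise, going from the gas phase to the SMD (solvation model based on density) continuum model of toluene at B3LYP-D3(BJ)/def2-SVP, in electronic energy, moves the barrier, counted from the reactant at its lowest located minimum, by 0.5 kcal/mol, which counts as about the same. For the climb itself, with the saddle point and the minima on both sides kept as optimised at B3LYP-D3(BJ)/def2-SVP, the barrier in electronic energy above the minimum at the reactant end of the path in the gas phase comes to 20.9 kcal/mol at B3LYP-D3(BJ)/def2-SVP, 29.5 kcal/mol at M06-2X/6-311+G(d,p), 33.4 kcal/mol at PBE0-D3(BJ)/def2-TZVP, 29.9 kcal/mol at ωB97X-D/def2-SVP and 35.3 kcal/mol at ωB97M-V/def2-TZVP. The blind forecast of 36.0 kcal/mol for the barrier in electronic energy above the minimum at the reactant end of the path at ωB97M-V/def2-TZVP//B3LYP-D3(BJ)/def2-SVP in the gas phase lies 0.7 kcal/mol over the calculated value and counts as a hit.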